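`CC(C)/[CH:5]=[S+:3]/[O-:9].C/[CH:8]=[CH:6]\c1ccco1>>CC(C)[C@H:5]1[S:3][O:9][C@@H:8](C)[C@H:6]1c1ccco1`

`CC(C)/[CH:5]=[S+:3]/[O-:9].CC/[CH:6]=[CH:8]\C>>CC[C@@H:6]1[C@H:5](C(C)C)[S:3][O:9][C@@H:8]1C`

Taken from left to right as drawn, each of the two reactions is a 1,3-dipolar cycloaddition of a sulfine (a thiocarbonyl oxide) to an alkene.

One group is swapped between the two structures: the 2-furyl member has a 2-furyl ring on C6, and the ethyl member has an ethyl group there. On the left-hand side of each reaction stand two molecules. One is the same sulfine in both members, with an isopropyl group on C5, a positive formal charge on S3 and a negative formal charge on O9. The other is a cis alkene, its double bond running between C6 and C8, with a methyl group on C8 and the swapped group on C6. On the right-hand side stands one molecule, a five-membered ring made of C5, S3, O9, C8 and C6, with no formal charges and with C5, C6 and C8 drawn as stereocentres. In both members two bonds are new on the right: C5-C6 forms, and O9-C8 forms. No bond is gone outright. C5-S3 drops to a single bond, and C6-C8 drops to a single bond. The swapped group sits directly on C6 on both sides of the arrow, on an atom whose bonds change. In the ring, C6 stands between C5 and C8.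

Reactants and products keep their gas-phase structures, and the solvent model is applied to these in a single-point calculation; neither the kind of energy nor the level changes: each number is an electronic reaction energy at B3LYP-D3(BJ)/def2-SVP; right-hand side less left-hand side, taken between the separate, relaxed molecules of the two sides: that is either member's reaction energy; two reaction energies within 1.0 kcal/mol of each other are too close to call; otherwise the more negative one is named as the lower.

In the gas phase, -42.7 kcal/mol is computed as the reaction energy of the 2-furyl member, -43.0 kcal/mol as that of the ethyl member: a difference of 0.3 kcal/mol, too close to call.

For the reaction energy in a conductor-like polarizable continuum model of acetonitrile the calculation returns -39.2 kcal/mol for the 2-furyl member and -40.4 kcal/mol for the ethyl member, so that the ethyl member lies 1.2 kcal/mol lower.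

The difference, the ethyl member's reaction energy less the 2-furyl member's, is what a formal exchange would cost or give: the ethyl member's reaction forwards together with the 2-furyl member's backwards.

On going from the gas phase to the conductor-like model of acetonitrile the reaction energy of the 2-furyl member shifts by +3.5 kcal/mol, the one of the ethyl member by +2.6 kcal/mol; with its sign, the difference is -0.3 kcal/mol before and -1.2 kcal/mol after the change, 0.9 kcal/mol apart.

The count for this class covers 480 pairs built from 376 reactions: by size, reaction energies shift by 3.4 kcal/mol in the median and differences change by 0.6 kcal/mol; eight in ten differences change by no more than 1.1 kcal/mol; 374 pairs can be ranked in the gas phase, and in the conductor-like model of acetonitrile the ranking is unchanged in 338, reversed in none and lost, as too close, in 36; this pair is one of the pairs counted for the class.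

If a further pair from the class is to be judged, the difference in the gas phase serves as the estimate in the conductor-like model of acetonitrile, to within 1.1 kcal/mol eight times out of ten; of the 374 ranked pairs the ranking survives in 338; a difference changes by 0.6 kcal/mol in the median, a reaction energy on its own shifts by 3.4 kcal/mol: at least twice as much; whether the continuum model is right in itself, these counts do not say.

Carried over unchanged, this pair's difference would be off by 0.9 kcal/mol, within the 1.1 kcal/mol allowed; in the gas phase no lower member can be named, while in the conductor-like model of acetonitrile the ethyl member lies lower.

How often such an estimate holds was counted on some computed cases of the class; for further cases it may hold less often.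

The def2-SVP basis is too small for the bonds of oxidised sulfur. B3LYP-D3(BJ)/def2-SVP puts the gas-phase reaction energies too low: on the same geometries ωB97M-V/def2-TZVP gives -36.3 kcal/mol for the 2-furyl member and -35.4 kcal/mol for the ethyl member. In acetonitrile, by the same solvent shifts as above, they become -32.8 kcal/mol for the 2-furyl member and -32.8 kcal/mol for the ethyl member, so there the two reaction energies are too close to rank.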